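Look at the reactant as drawn, `c1coc(/[CH:8]=[CH:7]/[CH:9]=[CH:2]\[CH:3]=[CH2:6])n1`. You see a chain of six carbons carrying three double bonds: C8 to C7, C9 to C2, and C3 to C6. What sits on the ends? C8 bears the oxazole ring, joined through the ring carbon that lies between the oxygen and the nitrogen. C6 is a plain methylene end with no group on it.

Now look at the product, `c1coc([C@H:8]2[CH2:6][CH:3]=[CH:2][CH:9]=[CH:7]2)n1`. C6 and C8 are joined, so a six-membered carbon ring has closed, and the oxazole hangs from the new saturated centre at C8. One bond forms, and it is C6-C8. What happens to the remaining bonds of the chain? C6-C3 drops to a single bond, C2-C9 drops to a single bond and C7-C8 drops to a single bond. In return C3-C2 rises to a double bond and C9-C7 rises to a double bond. Nothing breaks; the whole reaction is `c1coc(/[CH:8]=[CH:7]/[CH:9]=[CH:2]\[CH:3]=[CH2:6])n1>>c1coc([C@H:8]2[CH2:6][CH:3]=[CH:2][CH:9]=[CH:7]2)n1`.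

The saddle point of this ring closure and the minima on both sides of it were optimised at B3LYP-D3(BJ)/def2-SVP. Every other level that you will meet below is a single point on those geometries. Before any energy, fix the convention: what follows is electronic energy at B3LYP-D3(BJ)/def2-SVP in the gas phase wherever nothing else is named, with each barrier counted from the reactant at its lowest located minimum.

Two questions are open. How high is the barrier to this closure? And by how much does the number differ when you hand the same structures to another level?

Take the second question ahead of the other, level by level. Take away the dispersion term and keep the basis set: going from B3LYP-D3(BJ)/def2-SVP to B3LYP/def2-SVP//B3LYP-D3(BJ)/def2-SVP, in electronic energy in the gas phase, raises the barrier, counted from the reactant at its lowest located minimum, by 2.8 kcal/mol. Keep the term and take the triple-zeta basis set: going from B3LYP-D3(BJ)/def2-SVP to B3LYP-D3(BJ)/def2-TZVP//B3LYP-D3(BJ)/def2-SVP, in electronic energy in the gas phase, moves the barrier, counted from the reactant at its lowest located minimum, by 0.8 kcal/mol, which counts as about the same. Now a different name with that basis set: going from B3LYP-D3(BJ)/def2-SVP to M06-2X/def2-TZVP//B3LYP-D3(BJ)/def2-SVP, in electronic energy in the gas phase, raises the barrier, counted from the reactant at its lowest located minimum, by 1.9 kcal/mol. Next in line, going from B3LYP-D3(BJ)/def2-SVP to PBE0-D3(BJ)/def2-TZVP//B3LYP-D3(BJ)/def2-SVP, in electronic energy in the gas phase, moves the barrier, counted from the reactant at its lowest located minimum, by 0.8 kcal/mol, which counts as about the same. And for the final level, going from B3LYP-D3(BJ)/def2-SVP to ωB97M-V/def2-TZVP//B3LYP-D3(BJ)/def2-SVP, in electronic energy in the gas phase, raises the barrier, counted from the reactant at its lowest located minimum, by 1.2 kcal/mol.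

So what are the barriers themselves? Here they come in that same order of levels: on the geometries optimised at B3LYP-D3(BJ)/def2-SVP, the saddle point's and those of the minima on both sides, the barrier in electronic energy above the reactant at its lowest located minimum in the gas phase comes to 29.0 kcal/mol at B3LYP-D3(BJ)/def2-SVP, 31.8 kcal/mol at B3LYP/def2-SVP, 29.8 kcal/mol at B3LYP-D3(BJ)/def2-TZVP, 30.9 kcal/mol at M06-2X/def2-TZVP, 28.2 kcal/mol at PBE0-D3(BJ)/def2-TZVP and 30.2 kcal/mol at ωB97M-V/def2-TZVP.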